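`C[C:5](=[O:2])[N-:3][N+:7]#[C:9]c1ccoc1`

C9-O2 has to be made in `C[C:5](=[O:2])[N-:3][N+:7]#[C:9]c1ccoc1>>C[c:5]1[o:2][c:9](-c2ccoc2)[n:7][n:3]1`; which other bonds have to be made or broken?

The step drawn here, read from left to right, is a ring closure of an N-acyl nitrile imine to a 1,3,4-oxadiazole.

What is the molecule on the left? It is an open chain with two formal charges, negative on N3 and positive on N7. An acetyl group stands on N3, with C5 as its carbonyl carbon and O2 as its carbonyl oxygen. N7 and C9 are joined by a triple bond. The atoms of the chain, read from one end, are O2, C5, N3, N7 and C9, so the new bond joins its two ends.

What is the molecule on the right? It is a neutral oxadiazole, a ring of five atoms.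

What sits at the reacting atoms? C5 carries a methyl group. C9 carries a furan ring, attached through a ring carbon that has no bond to the furan oxygen.

Which bonds are new, and which are gone? C9-O2 is the one new bond, and it closes the ring. No bond is gone. C5-O2 drops to a single bond. N3-C5 rises to a double bond. C9-N7, triple on the left, is double on the right. N3 and N7 carry no formal charge in the product.

Both reaction energies are differences between the reactant and the product, each at its lowest located minimum, product side less reactant side; a single level serves throughout, B3LYP-D3(BJ)/def2-SVP in the gas phase, for geometries and harmonic frequencies too; in this class one molecule becomes another; 298.15 K, every species an ideal gas at 1 atm. A correction of +5.4 kcal/mol leads from this step's reaction energy of -33.4 kcal/mol in electronic energy to -28.0 kcal/mol in free energy. The correction splits into +0.9 kcal/mol from zero-point energy and thermal enthalpy and +4.5 kcal/mol from the entropy term. Leaving the class aside and counting all 14,077 computed steps in which one molecule becomes another, none larger than 26 non-hydrogen atoms, the median of the corrections is 0.0 kcal/mol and four in five fall between -1.7 kcal/mol and +2.8 kcal/mol; without a class to go by, the estimate is the electronic reaction energy itself, give or take 2.8 kcal/mol. +3.7 kcal/mol is the median correction of 134 counted steps of this one class; four in five of them lie from +3.3 kcal/mol to +4.4 kcal/mol; the step told here stands over that range. The finer rule puts the reaction energy in free energy of a further step of the class at its electronic reaction energy plus 3.7 kcal/mol, margin 0.7 kcal/mol (how far that range reaches from its median); both margins are on the correction between the two kinds of energy, neither on the level's own error. Worked on this step, the rule by the count of molecules keeps -33.4 kcal/mol; computed: -28.0 kcal/mol; 5.4 kcal/mol apart, outside the count's margin of 2.8 kcal/mol. The class's rule on this step: -33.4 kcal/mol plus 3.7 kcal/mol gives -29.7 kcal/mol, 1.7 kcal/mol from the computed -28.0 kcal/mol, outside the class's margin of 0.7 kcal/mol; here the class's rule comes nearer. With the geometries unchanged, a better level, ωB97M-V/def2-TZVP, gives this step an electronic reaction energy of -42.6 kcal/mol.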